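A: Both paths start from one molecule, `C=CCOc1ccc(OC(=O)OC)cc1`, and on both the same bond forms and the same bond breaks. The step as drawn is `COC(=O)O[c:1]1[cH:3][cH:6][c:8]([O:2][CH2:9][CH:11]=[CH2:4])[cH:7][cH:5]1>>COC(=O)O[C:1]1=[CH:3][C@H:6]([CH2:4][CH:11]=[CH2:9])[C:8](=[O:2])[CH:7]=[CH:5]1`.

B: Walk me through the atoms.

A: The benzene ring carries two oxygens opposite each other: O2 on C8, and the oxygen of the methyl carbonate group on C1. From O2 an allyl chain runs through C9 and C11 to C4, with the double bond between C11 and C4. C6 is one of the two ring carbons beside C8. Across this array, C6-C4 forms and O2-C9 breaks.

B: What does that leave behind?

A: C9-C11 rises to a double bond and C11-C4 drops to a single bond. C8-O2 rises to a double bond as well. The ring of the product is a cyclohexadienone with the carbonate group still on C1, and C6 now bears a hydrogen and the allyl group, attached through C4.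

B: With the same bonds on both paths, what tells them apart?

A: Their names, chair and boat. At the saddle point, the six atoms of the ring in which the bonds form and break lie roughly as in the chair form of cyclohexane on one path, and as in the boat form on the other. The chair path leads to `[CH2:9]=[CH:11][CH2:4][C@H:6]1[CH:3]=[C:1](OC(=O)OC)[CH:5]=[CH:7][C:8]1=[O:2]` and the boat path to `[CH2:9]=[CH:11][CH2:4][C@@H:6]1[CH:3]=[C:1](OC(=O)OC)C=C[C:8]1=[O:2]`, drawn with opposite configurations at C6. These are mirror images, and the hand drawn is arbitrary: each path gives both enantiomers.

B: How do we gauge the bonds at a saddle point?

A: By bond order is meant the Wiberg bond order in the IAO basis, by charge the IAO charge, at B3LYP-D3(BJ)/def2-SVP.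

B: Then here is what is open. On each path, which of the two bonds has come further at the saddle point? How high is each barrier? And what separates the two saddle points beyond their shapes?

A: Take them in turn. Follow the chair path up to its saddle point: at the chair transition state, C6-C4 is less advanced than O2-C9.

B: And on the boat path, with the same two bonds?

A: In the calculation, O2-C9 is further along than C6-C4 at the boat transition state.

B: Now the heights. How high is each barrier?

A: Here the level is ωB97M-V/def2-TZVP//B3LYP-D3(BJ)/def2-SVP in the gas phase, energies are told in electronic energy and a barrier is measured from the reactant at its lowest located minimum, save where something else is named. For this pair of saddle points, from the chair path to the boat path the barrier in electronic energy above the reactant at its lowest located minimum at ωB97M-V/def2-TZVP//B3LYP-D3(BJ)/def2-SVP in the gas phase goes up by 4.3 kcal/mol, from 39.7 kcal/mol to 44.0 kcal/mol.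

B: Which path does the calculation favour?

A: The chair path is favoured over the boat path, of the paths computed.

B: Set the two saddle points side by side. What do bond progress and charges look like there?

A: The two paths are about the same in the share of its change in bond order that C6-C4 has made, the share of its change in bond order that O2-C9 has made, the charge on C6, the charge on O2, the charge on C9 and the charge on C4, all at the transition state.

B: Where does each saddle point stand along its own path?

A: The transition state is central in both paths.

B: And the far end of each path, the two products?

A: Computed for the pair, the reaction energy in electronic energy between the reactant and the product, each at its lowest located minimum at ωB97M-V/def2-TZVP//B3LYP-D3(BJ)/def2-SVP in the gas phase on the chair path, 8.8 kcal/mol, and that on the boat path, 8.8 kcal/mol, are about the same.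

B: One check remains. What do the barriers look like with the method that gave the geometries?

A: The barrier in electronic energy above the reactant at its lowest located minimum at B3LYP-D3(BJ)/def2-SVP in the gas phase on the boat path, 36.9 kcal/mol, is higher than that on the chair path, 33.9 kcal/mol.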